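`C[C:1](C)=[C:6]=O.CC(C)[C:4](C)=[C:2]=O`

The bonds to make are C1-C2 and C6-C4, and the double bonds to give up are C1-C6 and C4-C2, all named on the labelled atoms of `C[C:1](C)=[C:6]=O.CC(C)[C:4](C)=[C:2]=O>>CC(C)[C@:4]1(C)[C:6](=O)[C:1](C)(C)[C:2]1=O`. The step drawn here, read from left to right, is a [2+2] cycloaddition of two ketenes to a cyclobutane-1,3-dione. The left side holds two molecules. One is dimethylketene, `C[C:1](C)=[C:6]=O`, in which C1 carries two methyl groups and is double-bonded to C6, the carbon that bears a doubly bonded oxygen. The other is `C[C:4](=[C:2]=O)C(C)C`, in which C4 carries one methyl group and one isopropyl group and is double-bonded to C2, likewise the carbon that bears a doubly bonded oxygen. The right side holds one molecule, `CC(C)[C:4]1(C)[C:6](=O)[C:1](C)(C)[C:2]1=O`. Its ring has four carbon atoms. The new bond C1-C2 joins the alkyl-bearing carbon of the first ketene to the oxygen-bearing carbon of the second. The new bond C6-C4 joins the oxygen-bearing carbon of the first ketene to the alkyl-bearing carbon of the second. C1-C6 drops to a single bond, and C4-C2 drops to a single bond. As drawn, no pair of bonded atoms on the left comes apart on the right. C1 and C4 each end with four carbon neighbours, and each of the two alkyl-bearing ketene carbons becomes a ring carbon. The class is one in which two molecules become one; a single level serves throughout, B3LYP-D3(BJ)/def2-SVP in the gas phase, for geometries and harmonic frequencies too; both reaction energies are taken between the separate, relaxed molecules of the two sides, the reactant side's energy being taken off the product side's. The electronic reaction energy of this step, -33.7 kcal/mol, becomes -30.3 kcal/mol with zero-point energy: the correction amounts to +3.4 kcal/mol. Zero-point energy is what vibrations hold even at absolute zero; two molecules end as one, so free motion has turned into further vibrations, and the product side holds more zero-point energy. Taking every class together, over 22,029 computed steps in which two molecules become one, none larger than 28 non-hydrogen atoms, the median of the corrections is +4.5 kcal/mol and four in five fall between +3.4 kcal/mol and +5.6 kcal/mol; without a class to go by, the estimate is the electronic reaction energy plus 4.5 kcal/mol, give or take 1.1 kcal/mol. That count is mostly of cycloadditions, though, and a whole class of any kind can lie outside its margin. Narrowed to this class (52 counted steps) the median correction is +3.4 kcal/mol and four in five fall between +3.2 kcal/mol and +3.7 kcal/mol; the step told here stands inside that range. The finer rule puts the reaction energy with zero-point energy of a further step of the class at its electronic reaction energy plus 3.4 kcal/mol, margin 0.3 kcal/mol (how far that range reaches from its median); both margins are on the correction between the two kinds of energy, neither on the level's own error. This step by the coarser rule: -29.2 kcal/mol, against -30.3 kcal/mol from the calculation, a gap of 1.1 kcal/mol, inside that rule's margin of 1.1 kcal/mol. The class's rule on this step: -33.7 kcal/mol plus 3.4 kcal/mol gives -30.3 kcal/mol, which is the computed value to the tenth; of the two the class's rule lands nearer.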